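`[NH:2]([c:4]1[c:6]([cH:3]ccc1)-[c:7]1[n:1][nH]c2cc(F)c[cH:8][c:9]21)C(/C=C/CN(C)C)=O`

The moving part is the single bond C6-C7, which joins a benzene ring to the five-membered ring of a fused pair in `[NH:2]([c:4]1[c:6]([cH:3]ccc1)-[c:7]1[n:1][nH]c2cc(F)c[cH:8][c:9]21)C(/C=C/CN(C)C)=O`. The motion is the passage of two joined aromatic rings through a common plane. The fused pair is a pyrazole ring sharing an edge with a fluorine-bearing benzene ring, and the nitrogen bonded to N1 carries a hydrogen. The source of both geometries and energies is OrbMol v2 (a neural network potential). Of the four atoms beside the axis, C9 belongs to a fused ring, N1 is bare, C4 bears a nitrogen substituent and C3 bears a hydrogen. That substituent on C4 is an amide nitrogen, which holds H2 and an acyl chain running through a carbon-carbon double bond to a dimethylamino group. H3 sits on C3, and H8 sits on the ring carbon bonded to C9. Start and end are drawn alike, and the bonds stay the same throughout the turn. Which atoms come abreast as the two rings line up? How near does H2 get to N1, and do H3 and H8 meet as well? Does the axis itself stretch, and does the angle at C6 open?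

In the flat form C4 lines up with N1, and C3 with C9. The twist about C6-C7 reads 0° at the top, against about 40° at the outset and about 40° at the finish. At the top the torsion angle C4-C6-C7-C9 comes to 180°. At the top, where C4 meets N1, H2···N1 is down to 1.82 Å. Where C3 passes C9, H3···H8 closes to 1.81 Å at the top. At the outset C6-C7 is 1.47 Å, at the top 1.48 Å, at the finish 1.47 Å. The angle C4-C6-C7 moves from 123° at the outset to 124° at the top and to 123° at the finish.

What does the passage cost, and how do its two ends compare? Values are gas-phase electronic energy, measured from the starting form, unless noted. The turn through the top requires a barrier of 2.6 kcal/mol in electronic energy. The path began from a single starting conformer. With thermal terms added, the same passage takes 3.2 kcal/mol as the free energy of activation at 298 K (Grimme's treatment of low modes). The potential was fitted to ωB97M-V/def2-TZVPD. The end minus the start comes to 0.0 kcal/mol in electronic energy, and the two count as level. The free energy of the step at 298 K comes to 0.0 kcal/mol. A second flat form, C4 beside C9, was left out.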